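Bonds to keep track of, by label. Both channels begin with the same two reactants, propene `C=[CH:8]C` and the amidine `[H]/N=[C:3](\C)[NH2:5]`. In the amidine, C3 carries a methyl group, the imine nitrogen and the amino nitrogen N5. In both channels C3-C8 forms and C3-N5 breaks: the amino group leaves C3 and a propene carbon takes its place. The fork is in what N5 picks up.

Channel 1, `C=[CH:8]C.[H]/N=[C:3](\C)[NH2:5]>>[H]/N=[C:3](\C)[C:8](=C)C.[NH3:5]`: C8 is the middle carbon of propene and H8 is the hydrogen on it. C8-H8 breaks and N5-H8 forms. The products are ammonia and the imine `[H]/N=C(\C)C(=C)C`, which keeps the carbon-carbon double bond of propene.

Channel 2, `C[CH:8]=[CH2:1].[H]/N=[C:3](\C)[NH2:5]>>[H]/N=[C:3](/C)[CH:8](C)[CH2:1][NH2:5]`: C8 is again the middle carbon, and C1 is the methylene end of propene. N5-C1 forms, and C8-C1 drops to a single bond. Everything stays in one molecule, `[H]/N=[C:3](/C)[CH:8](C)[CH2:1][NH2:5]`, with the amidine carbon on C8 and the amino group on C1.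

In each channel the reacting atoms form a ring of four atoms at the transition state: C3, N5, H8, C8 in channel 1 and C3, N5, C1, C8 in channel 2. Questions for myself: How long is each changing bond at the saddle point? How far has each come in bond order? How high is each barrier, and what goes with the gap?

Geometry of channel 1. The optimised saddle point has 2.26 Å for C3-C8 and 1.10 Å for N5-H8 and 1.78 Å for C8-H8 and 1.53 Å for C3-N5 at the transition state of channel 1. A note on definitions for what comes next: the bond orders are of Wiberg's kind, in the IAO basis, at B3LYP-D3(BJ)/def2-SVP on the data set's geometries. For the hydrogen pair, C8-H8 stands at 81% of its change in bond order at the transition state of channel 1, and N5-H8 stands at 70% of its change in bond order. For the two bonds at C3, C3-C8 stands at 29% of its change in bond order, and C3-N5 stands at 27% of its change in bond order. Setting the two bonds at H8 against the new carbon-carbon bond: C8-H8 is further along than C3-C8 at the transition state of channel 1, and at the transition state of channel 1, C3-C8 is less advanced than N5-H8. Setting them against the bond to the amino group: at the transition state of channel 1, C3-N5 is less advanced than C8-H8, and at the transition state of channel 1, C3-N5 is less advanced than N5-H8.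

Geometry of channel 2. Here the saddle point shows 1.98 Å for C3-C8 and 1.86 Å for N5-C1 and 1.56 Å for C3-N5 at the transition state of channel 2. For the two new bonds, C3-C8 stands at 46% of its change in bond order, and N5-C1 stands at 53% of its change in bond order. For the bond that C3 gives up, C3-N5 stands at 29% of its change in bond order. Against that bond: C3-C8 is further along than C3-N5 at the transition state of channel 2, and at the transition state of channel 2, N5-C1 is further along than C3-N5. The two bonds at N5 side by side: N5-C1 at the transition state of channel 2, 1.86 Å, is longer than C3-N5, 1.56 Å. On where the saddle points stand between the two sides: the transition state is central in both channels.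

Now energies. Convention to remember: barriers are counted from the separate reactants, each as the data set optimised it on its own; unless something else is named they are given in electronic energy, in the gas phase, at B3LYP-D3/TZVP. The energies are the RGD1 data set's own, at B3LYP-D3/TZVP; the set assigned each saddle point to its reaction with a trained classifier and reports no path followed from any of them at a DFT level; bond orders and charges are ours, at B3LYP-D3(BJ)/def2-SVP on the data set's geometries. For the barriers the calculation finds that from channel 1 to channel 2 the barrier in electronic energy at B3LYP-D3/TZVP in the gas phase (above the separate reactants, each as the data set optimised it on its own) goes down by 13.5 kcal/mol, from 76.4 kcal/mol to 62.9 kcal/mol. No winner is named among these channels: the data set holds further channels from this reactant that are not told here. For the two product sides, the reaction energy in electronic energy at B3LYP-D3/TZVP in the gas phase (between the molecules of the two sides, each as the data set optimised it on its own) on channel 2, -8.4 kcal/mol, is lower than that on channel 1, 1.8 kcal/mol.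

What sets the two saddle points apart? C3-C8 is the bond that both channels make, which gives one thing to put side by side. In length, C3-C8 at the transition state of channel 2, 1.98 Å, is shorter than that bond at the transition state of channel 1, 2.26 Å. In bond order, the share of its change in bond order that C3-C8 has made at the transition state of channel 2, 46%, is larger than that at the transition state of channel 1, 29%. Which C3-C8 distance goes with which barrier in this pair? In this pair the lower barrier in electronic energy at B3LYP-D3/TZVP in the gas phase goes with the shorter C3-C8 distance at the transition state.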